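`CC[C:8]#[N+:7][CH2-:6].CS/[CH:5]=[CH:2]/C`

Two bonds have to be made in this step, C8-C5 and C6-C2, while C5-C2 drops to a single bond and N7-C8 drops from a triple to a double bond. No bond has to break outright. The whole change, as drawn, is `CC[C:8]#[N+:7][CH2-:6].CS/[CH:5]=[CH:2]/C>>CC[C:8]1=[N:7][CH2:6][C@H:2](C)[C@H:5]1SC`. Take the left-hand partner first, `[CH2-:6][N+:7]#[C:8]CC`. It is a chain of three atoms, C6, N7 and C8, with an ethyl group on C8 and two hydrogens on C6. As drawn, N7 carries a formal plus charge and C6 a formal minus charge. The other partner, `C/[CH:2]=[CH:5]/SC`, is an alkene. C5 bears the methylthio group, C2 bears a methyl group, and the drawing puts these two groups on opposite sides of C5-C2. The product, `CC[C:8]1=[N:7][CH2:6][C@H:2](C)[C@H:5]1SC`, is a five-membered ring with no formal charges. Reading the labels around it, C8 ends up bonded to C5 and C6 to C2, so the carbon with sulfur on it meets the carbon with the ethyl group, and the carbon with the methyl group meets the methylene end. C2 and C5 are drawn as stereocentres in the product.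

As drawn, from left to right, this step is a 1,3-dipolar cycloaddition of a nitrile ylide to an alkene.

Now to the calculation, read along the path from the two partners toward the ring. Here the level is B3LYP-D3(BJ)/def2-SVP in the gas phase, energies are told in electronic energy and a barrier is measured from the complex of the two partners, save where something else is named. Likewise, bond orders are Wiberg bond orders in the IAO basis and charges are IAO charges.

Where does the transition state lie on the path? 40% of the stretch of the path in which the bonds change lies before the transition state. The atoms to watch there are C8 and C5 on one side, C6 and C2 on the other. 40% into the stretch of the path in which the bonds change, the electronic energy at B3LYP-D3(BJ)/def2-SVP in the gas phase stands at 9.8 kcal/mol above the complex of the two partners; C8-C5 is 2.43 Å long (bond order 0.22), C6-C2 is 2.49 Å long (0.24).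

How high is the barrier? The climb comes out as a barrier of 9.8 kcal/mol at B3LYP-D3(BJ)/def2-SVP in the gas phase, in electronic energy, above the complex of the two partners. Beside it stands a barrier of 10.5 kcal/mol at ωB97M-V/def2-TZVP//B3LYP-D3(BJ)/def2-SVP in the gas phase, in electronic energy, above the complex of the two partners.

How far have the two forming bonds come at the transition state? At the transition state the two forming bonds stand, on average, at 23% of their change in bond order; under 40% counts as early and over 60% as late, so it is early; the per cent of the stretch measures something else, the place on the way. The path has a single stage.

On the other side of the barrier, the bonds to look at are again C8-C5 and C6-C2. 98% into the stretch of the path in which the bonds change, the electronic energy at B3LYP-D3(BJ)/def2-SVP in the gas phase stands at 44.8 kcal/mol below the complex of the two partners; C8-C5 is 1.75 Å long (bond order 0.89), C6-C2 is 1.61 Å long (0.95). From the point at 98% of that stretch the energy has 19.0 kcal/mol yet to fall to the minimum at the product end of the path. For the whole step, the calculation gives a -63.8 kcal/mol reaction energy at B3LYP-D3(BJ)/def2-SVP in the gas phase, in electronic energy, between the minima at the two ends of the path. B3LYP-D3(BJ)/def2-SVP puts this step's reaction energy too high: on the same geometries ωB97M-V/def2-TZVP gives -72.5 kcal/mol.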